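The bonds that have to be made and broken stand in the labels of `Cc1ccc(-[c:3]2[n:5][n:8][n:9](C)[n:1]2)o1>>Cc1ccc([C:3]#[N+:1][N-:9]C)o1.[N:5]#[N:8]`. As drawn, from left to right, this step is a loss of dinitrogen from a 2-substituted tetrazole to a nitrile imine. Two bonds break, C3-N5 and N9-N8, and no new bond forms between atoms that were apart. The reactant `Cc1ccc(-[c:3]2[n:5][n:8][n:9](C)[n:1]2)o1` contains a five-membered ring of one carbon and four nitrogens, with the order C3, N5, N8, N9, N1 around it. C3 and N9 are the two ring atoms with substituents; N5, N8 and N1 bear none. N9 carries a methyl group. C3 carries a furan ring, bonded through a carbon next to the furan oxygen, and the other carbon next to that oxygen bears a second methyl group. The two breaking bonds release N5 and N8 as dinitrogen, `N#N`, in which a triple bond joins these two atoms. The remaining chain, `C[N-:9][N+:1]#[C:3]c1ccc(C)o1`, has a triple bond between C3 and N1. N1 bears a formal positive charge and is bonded to N9, which bears a formal negative charge and keeps its methyl group. The reactant has no formal charges.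

As its zero a barrier has the reactant at its lowest located minimum; barriers are told in electronic energy, at B3LYP-D3(BJ)/def2-SVP; no structure was relaxed in a solvent model: each such model acts on the gas-phase geometries as they are. This step has a barrier of 46.7 kcal/mol in a conductor-like polarizable continuum model of acetonitrile and one of 47.8 kcal/mol in the SMD (solvation model based on density) continuum model of acetonitrile: the change of model shifts the barrier by +1.1 kcal/mol. Among the steps counted for the class, 274 in all, the same change of model shifts the barrier by +1.1 kcal/mol in the median, and by +0.7 kcal/mol to +1.3 kcal/mol in eight of ten; this step, itself counted, lies within that span. Turning to a further step of this class, to get the barrier in the SMD model of acetonitrile, add 1.1 kcal/mol to the one in the conductor-like model of acetonitrile; the margin on that is 0.4 kcal/mol, the span's greatest distance from the median; that margin is on the change of model alone. For the step at hand, 46.7 kcal/mol plus 1.1 kcal/mol gives 47.8 kcal/mol, the very value computed in the SMD model of acetonitrile, to the tenth; had nothing been added, 1.1 kcal/mol would lie between the two.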